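Begin where nothing has changed yet. One partner is `C[C:6]#[N+:1][O-:8]`, a chain in which the methyl-bearing carbon C6 is drawn with a triple bond to the positively charged N1, and N1 carries the negatively charged O8. The other partner is `CC(=O)[C:2]1=[CH:3]C(=O)C=CC1=O`, a six-membered ring with two ring carbonyl groups. Its carbon C2 bears an acetyl group, and C3, joined to C2 by a drawn double bond, bears a hydrogen. The product is `CC(=O)[C@:2]12C(=O)C=CC(=O)[C@H:3]1[C:6](C)=[N:1][O:8]2`.

What has to happen between these drawings? C6-C3 forms and O8-C2 forms. These two new bonds close a ring through C6, N1, O8, C2 and C3, and that new ring shares the edge C3-C2 with the old one. C3-C2 drops to a single bond. The triple bond of the chain is drawn as a double bond in the product.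

A drawing shows only the two ends, and a sceptic wants what lies between them. Where do the atoms stand at the start of the stretch in which the bonds change, and what is the energy there? How high is the top, and where on the path does it lie? Do the two new bonds close together, or one after the other? Does the path pass through any resting place?

Before any number can be trusted, its meaning must be fixed. For the energies, energies are given in electronic energy at B3LYP-D3(BJ)/def2-SVP in the gas phase, unless something else is named, and a barrier is counted from the complex of the two partners. For the bonding measures, the bond orders are of Wiberg's kind, in the IAO basis and the charges are IAO charges.

Now to the start of the stretch, with an eye on the two gaps that have to close, carbon to carbon and oxygen to carbon. In the calculation, 1% into the stretch of the path in which the bonds change, the electronic energy at B3LYP-D3(BJ)/def2-SVP in the gas phase stands at 4.1 kcal/mol above the complex of the two partners; C6-C3 is 2.54 Å long (bond order 0.07), O8-C2 is 2.56 Å long (0.05).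

The next thing to know is the height of the top. The computed path passes over a 10.4 kcal/mol barrier in electronic energy above the complex of the two partners at B3LYP-D3(BJ)/def2-SVP in the gas phase. Is that figure tied to one method? On the same geometry, a second method yields a 13.1 kcal/mol barrier in electronic energy above the complex of the two partners at ωB97M-V/def2-TZVP//B3LYP-D3(BJ)/def2-SVP in the gas phase.

Where does this top lie? By the computed path, the transition state lies at 34% of the stretch of the path in which the bonds change. At that place the reacting atoms form a ring of five atoms. How is such a position to be judged? Here judged by how far the bond changes have come, the transition state is early.

Is there a stop on the way? According to the calculation, the path runs in one stage.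

That leaves the question of sequence, which needs a look beyond the top, again at the same two gaps. On the product side, 74% into the stretch of the path in which the bonds change, the electronic energy at B3LYP-D3(BJ)/def2-SVP in the gas phase stands at 6.8 kcal/mol below the complex of the two partners; C6-C3 is 1.59 Å long (bond order 0.87), O8-C2 is 1.94 Å long (0.56).

And as for the sequence itself, along the path O8-C2 lags behind C6-C3.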